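The bonds that change can be read off the labelled reaction `C=[C:7]([C:8]#N)[C:4](C)=[C:2](N)N>>C=[C:7]=[C:4](C)[C:2](N)(N)[C:8]#N`. As drawn, the reactant is a conjugated diene with a cyano group on one inner carbon, a methyl group on the other and two amino groups on a terminal carbon; the product is an allene joined to a carbon that bears both amino groups and the cyano group. C7-C8 breaks and C2-C8 forms, within a ring of four reacting atoms at the transition state.

Reactant end of the path, transition state, product end: in that order, the labelled atoms' IAO charges, at B3LYP-D3(BJ)/def2-SVP, in e: C8 0.13, -0.12, 0.07; C7 -0.03, 0.06, 0.01; C4 -0.14, -0.08, -0.04; C2 0.24, 0.32, 0.22. C8 is the carbon of the cyano group, triply bonded to nitrogen on both sides of the drawing, and of the three places it is at the transition state that C8 is most negative: by 0.25 e against the reactant end of the path, by 0.19 e against the product end.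

Once more in the order reactant end of the path, transition state, product end, the bonds that change have these Wiberg orders (IAO basis, at B3LYP-D3(BJ)/def2-SVP): C2-C8 0.00, 0.34, 0.97; C7-C8 1.08, 0.48, 0.01; C4-C7 1.12, 1.70, 1.87; C2-C4 1.49, 1.01, 0.94. C7-C8 is the link of the cyano carbon to the diene carbon that turns into the central allene carbon, and C2-C8 is its new link to the carbon with the two amino groups; at the transition state C7-C8, which breaks, has gone through 56% of its change in bond order, the most among the bonds that form or break, and C2-C8, which forms, through 35%, the least. Over the bonds that form or break (C2-C8 and C7-C8), and not over those that only change their order, the synchronicity at the transition state comes to 0.76; at 1 all of them would have gone through the same share of their change in bond order. The transition state has a single imaginary frequency of 616i cm-1; of the stretching of the two forming and breaking bonds in that mode C7-C8 makes up the largest share, 71%. The Wiberg orders of an atom's own changing bonds, summed at the reactant end of the path, then at the transition state, then at the product end: C8 (C2-C8 and C7-C8): 1.08, 0.82, 0.98, with its lowest value at the transition state. Where a labelled atom with two or more changing bonds is more negative at the transition state than at either end of the path, the sum of these bonds' orders is lowest at the transition state, by 0.10 or more against both ends, in 95 of every 100 such atoms in the steps computed for this set as this one was, neither lowest nor highest by that much in 5, and highest in 0; C8 belongs to the 95 with the lowest sum at the transition state. For the passage of the cyano group from C7 to C2 the calculation gives a barrier in electronic energy above the minimum at the reactant end of the path at ωB97M-V/def2-TZVP//B3LYP-D3(BJ)/def2-SVP in the gas phase that comes to 77.6 kcal/mol.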